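`N#CC[C@@H:5]1[CH:7]=[CH:2][CH2:9][N:6]=[N:8]1`

Two bonds have to break: C5-N8 and C9-N6. Both hold the pair N6 and N8 in the six-membered ring of `N#CC[C@@H]1C=CCN=N1`, written with its labels as `N#CC[C@@H:5]1[CH:7]=[CH:2][CH2:9][N:6]=[N:8]1`. C5 carries the cyanomethyl side chain, C9 is a methylene carbon, and between them lie C7 and C2, joined by a double bond.

What is left once the two nitrogen atoms have gone? The four carbon atoms remain as an open chain. C5-C7 rises to a double bond, C2-C9 rises to a double bond, and C7-C2 drops to a single bond. N6-N8, drawn double in the ring, rises to a triple bond. The products are `C=C/C=C\CC#N` and `N#N`, and the cyano group passes through the step untouched.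

Where do the geometries come from? The saddle point and the minima on both sides of it were optimised at B3LYP-D3(BJ)/def2-SVP in the gas phase. Every other level named below is a single point on those same structures.

How are the energies counted? The convention is said once: what follows is electronic energy at B3LYP-D3(BJ)/def2-SVP in the gas phase wherever nothing else is named, with each barrier counted from the reactant at its lowest located minimum.

How high is the barrier at the level of the geometries, and what does each of the other levels make of it? At the geometries' own level the saddle point stands at a barrier in electronic energy above the reactant at its lowest located minimum at B3LYP-D3(BJ)/def2-SVP in the gas phase that comes to 13.9 kcal/mol. The next level returns a barrier in electronic energy above the reactant at its lowest located minimum at M06-2X/def2-TZVP//B3LYP-D3(BJ)/def2-SVP in the gas phase that comes to 16.3 kcal/mol. Then comes a barrier in electronic energy above the reactant at its lowest located minimum at PBE0-D3(BJ)/def2-TZVP//B3LYP-D3(BJ)/def2-SVP in the gas phase that comes to 16.2 kcal/mol. After that the computed value is a barrier in electronic energy above the reactant at its lowest located minimum at ωB97M-V/def2-TZVP//B3LYP-D3(BJ)/def2-SVP in the gas phase that comes to 17.3 kcal/mol. The remaining level yields a barrier in electronic energy above the reactant at its lowest located minimum at ωB97X-D/def2-SVP//B3LYP-D3(BJ)/def2-SVP in the gas phase that comes to 20.1 kcal/mol.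

What is the energy of the whole step, from the ring to the separate diene and dinitrogen? The optimisation level has a -31.2 kcal/mol reaction energy in electronic energy between the separate, relaxed molecules of the two sides at B3LYP-D3(BJ)/def2-SVP in the gas phase. In the same order of levels there follows a -37.1 kcal/mol reaction energy in electronic energy between the separate, relaxed molecules of the two sides at M06-2X/def2-TZVP//B3LYP-D3(BJ)/def2-SVP in the gas phase. Next stands a -28.6 kcal/mol reaction energy in electronic energy between the separate, relaxed molecules of the two sides at PBE0-D3(BJ)/def2-TZVP//B3LYP-D3(BJ)/def2-SVP in the gas phase. The fourth entry is a -36.2 kcal/mol reaction energy in electronic energy between the separate, relaxed molecules of the two sides at ωB97M-V/def2-TZVP//B3LYP-D3(BJ)/def2-SVP in the gas phase. The series closes with a -28.7 kcal/mol reaction energy in electronic energy between the separate, relaxed molecules of the two sides at ωB97X-D/def2-SVP//B3LYP-D3(BJ)/def2-SVP in the gas phase.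

How far does each barrier stand from that of the geometries' own level, and in which direction? Set against B3LYP-D3(BJ)/def2-SVP, M06-2X/def2-TZVP//B3LYP-D3(BJ)/def2-SVP raises the barrier, counted from the reactant at its lowest located minimum, by 2.3 kcal/mol, both in electronic energy in the gas phase. Set against B3LYP-D3(BJ)/def2-SVP, PBE0-D3(BJ)/def2-TZVP//B3LYP-D3(BJ)/def2-SVP raises the barrier, counted from the reactant at its lowest located minimum, by 2.2 kcal/mol, both in electronic energy in the gas phase. Set against B3LYP-D3(BJ)/def2-SVP, ωB97M-V/def2-TZVP//B3LYP-D3(BJ)/def2-SVP raises the barrier, counted from the reactant at its lowest located minimum, by 3.4 kcal/mol, both in electronic energy in the gas phase. Set against B3LYP-D3(BJ)/def2-SVP, ωB97X-D/def2-SVP//B3LYP-D3(BJ)/def2-SVP raises the barrier, counted from the reactant at its lowest located minimum, by 6.2 kcal/mol, both in electronic energy in the gas phase.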